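`[CH:4]#[N+:1][NH-:9].c1coc([C:6]#[CH:7])n1>>c1coc(-[c:6]2[cH:4][n:1][nH:9][cH:7]2)n1`

`[CH:4]#[N+:1][NH-:9].c1cc([C:6]#[CH:7])ccn1>>c1cc(-[c:6]2[cH:4][n:1][nH:9][cH:7]2)ccn1`

Each of the two reactions drawn here, read from left to right, is a 1,3-dipolar cycloaddition of a nitrile imine to an alkyne.

Same in the oxazol-2-yl member and the 4-pyridyl member: the nitrile imine, which is the three-atom chain C4-N1-N9. C4 carries one hydrogen and is triple-bonded to N1, N1 has the formal positive charge, and N9 has the formal negative charge and one hydrogen. Also the same: a terminal alkyne, with C6-C7 as the triple bond and one hydrogen on C7. Two bonds form in both: C4-C6 and N9-C7. No bond is drawn as breaking; C4-N1 and C6-C7 stay on as bonds of the new ring. C6, C4, N1, N9 and C7 make up that five-membered ring, a pyrazole with its N-H at N9.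

The one change is the group on C6, an atom that takes a new bond, so the group sits right at a reacting atom. Note for later: in the oxazol-2-yl member it is a five-membered oxazole ring, attached through the carbon between its oxygen and nitrogen. In the 4-pyridyl member it is a six-membered pyridine ring, attached through the carbon opposite its nitrogen. Each product keeps its group on C6 of the pyrazole.

Both members' barriers are counted from the separated molecules; each structure is the one optimised at B3LYP-D3(BJ)/def2-SVP, whatever the level of its energy; electronic energy and the gas phase hold for every barrier here; at 1.0 kcal/mol or less a gap counts as too close to call. At B3LYP-D3(BJ)/def2-SVP one finds a barrier of 2.4 kcal/mol for the oxazol-2-yl member and of 6.2 kcal/mol for the 4-pyridyl member: the oxazol-2-yl member has the lower one, by 3.8 kcal/mol. The oxazol-2-yl member's barrier stands at 4.7 kcal/mol and the 4-pyridyl member's at 8.2 kcal/mol at B3LYP-D3(BJ)/def2-TZVP; the oxazol-2-yl member's is the lower by 3.5 kcal/mol. From B3LYP-D3(BJ)/def2-SVP to B3LYP-D3(BJ)/def2-TZVP the oxazol-2-yl member's barrier moves by +2.3 kcal/mol and the 4-pyridyl member's by +2.0 kcal/mol: the gap (the 4-pyridyl member's barrier less the oxazol-2-yl member's) goes from +3.8 kcal/mol to +3.5 kcal/mol and so moves by 0.3 kcal/mol. With 35 pairs of 56 reactions of this class counted, by size, the median move is 2.4 kcal/mol for a barrier and 0.3 kcal/mol for a gap, and eight gaps of ten move by 0.7 kcal/mol or less; the order that is called at B3LYP-D3(BJ)/def2-SVP, in 20 pairs, stands at B3LYP-D3(BJ)/def2-TZVP in 16, is turned round in none and is too close to call in 4; the count holds this pair too. If a further pair of this class is in question, what the gap is at B3LYP-D3(BJ)/def2-SVP serves as the estimate at B3LYP-D3(BJ)/def2-TZVP, and 0.7 kcal/mol is what eight of ten keep within; a single barrier is another matter: its median move, 2.4 kcal/mol, is at least twice the gap's, 0.3 kcal/mol; the 0.7 kcal/mol comes from the spread of the gaps' moves and holds nothing of the error of either level. The gap of this pair moves by 0.3 kcal/mol, which lies within the 0.7 kcal/mol of eight in ten; the oxazol-2-yl member has the lower barrier at B3LYP-D3(BJ)/def2-SVP and at B3LYP-D3(BJ)/def2-TZVP alike: the order holds.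

How often such an estimate holds was counted on some computed cases of the class; for further cases it may hold less often.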